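Here is the drawing that gave the forecaster its first thought: `C([N:1]([C@H]1Cc2cn(-c3c4nc(OC)ccc4ncc3)nc2CC1)Cc1ccc2OCC(Nc2n1)=O)CC[CH2:7][Br:4]>>n1c(ccc2nccc(c21)-n1cc2C[C@@H](CCc2n1)[N+:1]1(Cc2ccc3OCC(Nc3n2)=O)[CH2:7]CCC1)OC.[Br-:4]`. The reaction is a cyclisation in which an amine expels bromide from its own chain. The forecaster pictured the amine nitrogen attacking the end of its own chain from behind the carbon-bromine bond. Our own reading of the drawing is short. N1 carries a four-carbon chain, and the terminal carbon of that chain, C7, bears Br4. N1-C7 forms and C7-Br4 breaks. In the product N1 bears a formal positive charge and Br4 is a bromide ion.

Let us stay with the forecaster's reasoning for a moment. It reasoned that the tether would remove the cost of bringing two partners together. The forecaster argued that charge separation would be the main cost, with a neutral amine and a neutral bromide becoming a cation and a bromide ion. In the gas phase only their mutual attraction and the polarisable molecule would stabilise those charges. The transition state should therefore lie late, with substantial ion-pair character. The forecaster expected the ring carbon and the heteroaryl-methyl group on nitrogen to add a little to the barrier as that atom became four-coordinate. It reasoned that the large framework could polarise around the charges and that bromide could find weak contacts with nearby carbon-hydrogen bonds. The forecaster concluded with one figure for the barrier. It reasoned that a late transition state would stretch the carbon-bromine bond well beyond its normal length. The forecaster expected the new bond to nitrogen to be fairly developed and clearly longer than the finished ammonium bond. It reasoned that closing the ring might keep that bond from being shorter.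

Now we turn to the calculation. The zero is the reactant-side minimum, with gas-phase electronic energy. The coordinates and energies were computed with a neural network potential named OrbMol v2.

How high is the barrier? The step carries a barrier of 27.1 kcal/mol. The blind forecast of 24.0 kcal/mol for the barrier came out 3.1 kcal/mol too low. For the overall step we have a reaction energy of -2.6 kcal/mol, between the path's two minima, with the products together as an ion pair. One starting conformer lies behind the barrier.

Next we look at the two changing bonds at the saddle point. GFN2-xTB yielded the Wiberg bond orders. The transition state shows N1-C7 with a bond order of 0.32 in the transition structure and C7-Br4 with a bond order of 0.55. By these bond orders, the transition state lies earlier than the late one that the forecaster expected.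

Now the lengths, beginning with the bond to bromine. The reactant has C7-Br4 measuring 1.95 Å at the reactant end, and the saddle point shows C7-Br4 of length 2.50 Å at the transition state. The guess of 2.60 Å for C7-Br4 was 0.10 Å too long.

We come to the bond to nitrogen. The product has N1-C7 measuring 1.53 Å in the path's last minimum, and the saddle point shows N1-C7 at 2.08 Å in the transition structure. The forecast of 2.05 Å for N1-C7 ended up 0.03 Å too short. The potential was trained to match ωB97M-V in def2-TZVPD.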